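`C/[CH:5]=[N+:8](/C)[O-:9].C[C:1]#[C:2]c1cccnc1`

C5 carries a methyl group and one hydrogen, and it is doubly bonded to N8. N8 bears a methyl group, a positive formal charge and O9, which has a negative formal charge. Across the triple bond, C1 carries a methyl group and C2 a pyridyl ring. The step as drawn is `C/[CH:5]=[N+:8](/C)[O-:9].C[C:1]#[C:2]c1cccnc1>>C[C@H:5]1[N:8](C)[O:9][C:2](c2cccnc2)=[C:1]1C`.

As drawn, from left to right, this step is a 1,3-dipolar cycloaddition of a nitrone to an alkyne.

Which bonds change? Two bonds form, C5-C1 and O9-C2. C5-N8 drops to a single bond. In the product, C1 and C2 are joined by a double bond inside a five-membered ring.

What might one expect from these structures alone? The forecaster reasoned that the alkyne must bend its substituents out of line. It expected the methyl group on C5 to add a cost against the methyl group on C1. The pyridyl ring should narrow the alkyne's orbital gap, and the methyl group on the alkyne should push the other way. The forecaster reasoned that two pi bonds would be traded for two new single bonds, and it expected further gain from the pi bond left in conjugation with the aryl ring.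

How high is the barrier? For the numbers that follow, here the level is ωB97M-V/def2-TZVP//B3LYP-D3(BJ)/def2-SVP in the gas phase, energies are told in electronic energy and a barrier is measured from the separated molecules, save where something else is named. The calculation finds a barrier of 16.0 kcal/mol at ωB97M-V/def2-TZVP//B3LYP-D3(BJ)/def2-SVP in the gas phase, in electronic energy, above the separated molecules. As for the height of this climb, the blind forecast of 17.0 kcal/mol for the barrier in electronic energy above the separated molecules at ωB97M-V/def2-TZVP//B3LYP-D3(BJ)/def2-SVP in the gas phase turned out 1.0 kcal/mol too high, which counts as a hit.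

What does the kind of energy do to that figure? Zero-point energy brings a barrier of 17.4 kcal/mol at ωB97M-V/def2-TZVP//B3LYP-D3(BJ)/def2-SVP in the gas phase, in electronic energy with zero-point energy, above the separated molecules. Next comes a barrier of 16.7 kcal/mol at ωB97M-V/def2-TZVP//B3LYP-D3(BJ)/def2-SVP in the gas phase, in enthalpy, above the separated molecules.

The free energy of activation is the free-energy difference between the saddle point and the starting point, the quantity that enters the rate of a step. The harmonic treatment yields a barrier of 31.2 kcal/mol at ωB97M-V/def2-TZVP//B3LYP-D3(BJ)/def2-SVP in the gas phase, in free energy (harmonic, 1 atm), above the separated molecules. Treating the low modes after Grimme yields a barrier of 31.4 kcal/mol at ωB97M-V/def2-TZVP//B3LYP-D3(BJ)/def2-SVP in the gas phase, in free energy (low modes after Grimme, 1 atm), above the separated molecules. A change of standard state then gives a barrier of 29.5 kcal/mol at ωB97M-V/def2-TZVP//B3LYP-D3(BJ)/def2-SVP in the gas phase, in free energy (low modes after Grimme, 1 M), above the separated molecules.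

From where is the climb counted? The separated molecules are one starting point, and the minimum in which the two partners already lie together is another. This second zero gives a barrier of 22.6 kcal/mol at ωB97M-V/def2-TZVP//B3LYP-D3(BJ)/def2-SVP in the gas phase, in electronic energy, above the complex of the two partners. For the free energy, the same zero gives a barrier of 24.6 kcal/mol at ωB97M-V/def2-TZVP//B3LYP-D3(BJ)/def2-SVP in the gas phase, in free energy (low modes after Grimme, 1 atm), above the complex of the two partners.

Where does the step lead? The step has a reaction energy of -46.2 kcal/mol at ωB97M-V/def2-TZVP//B3LYP-D3(BJ)/def2-SVP in the gas phase, in electronic energy, between the separate, relaxed molecules of the two sides.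

The blind forecast of -45.0 kcal/mol for the reaction energy in electronic energy between the separate, relaxed molecules of the two sides at ωB97M-V/def2-TZVP//B3LYP-D3(BJ)/def2-SVP in the gas phase turned out 1.2 kcal/mol too high, which counts as a hit.

The path has a reaction energy of -39.6 kcal/mol at ωB97M-V/def2-TZVP//B3LYP-D3(BJ)/def2-SVP in the gas phase, in electronic energy, between the minima at the two ends of the path.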